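Which bonds have to be made and broken, atom by atom, in `FC(F)(F)c1cccc([N:1]=[N+:3]=[N-:6])c1.C[C:4]#[C:2]Br>>C[c:4]1[n:1](-c2cccc(C(F)(F)F)c2)[n:3][n:6][c:2]1Br`?

As drawn, from left to right, this step is a 1,3-dipolar cycloaddition of an azide to an alkyne.

Two bonds have to be made, N1-C4 and N6-C2, and no bond is drawn as broken. Let us take the molecules in turn. The azide `[N-:6]=[N+:3]=[N:1]c1cccc(C(F)(F)F)c1` is a chain of three nitrogens on a benzene ring. N1 is the nitrogen joined to that ring, N3 is the central nitrogen with the formal positive charge, and N6 is the end nitrogen with the formal negative charge. The trifluoromethyl group stands on the benzene ring, meta to N1. The alkyne `C[C:4]#[C:2]Br` has a triple bond between C4 and C2; C4 carries a methyl group and C2 carries a bromine atom, and neither of these carbons has a hydrogen. The drawing pairs the ends of the nitrogen chain with the alkyne carbons: N1 bonds to the methyl-bearing C4, and N6 bonds to the bromine-bearing C2. In the product `C[c:4]1[c:2](Br)[n:6][n:3][n:1]1-c1cccc(C(F)(F)F)c1`, a five-membered ring of three nitrogens and two carbons runs N1, N3, N6, C2, C4 and back to N1. C4-C2, a triple bond in the alkyne, is a ring bond in the product, and N1-N3 and N3-N6, drawn double in the azide, are ring bonds as well. The benzene ring and the methyl group stand on neighbouring ring atoms, and the bromine stands on the ring carbon next to N6.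

The barriers told here are electronic energies, all at B3LYP-D3(BJ)/def2-SVP; the geometries are those optimised in the gas phase, and a solvent model enters by single-point energies on them; barriers are heights above the separated molecules.

From a conductor-like polarizable continuum model of acetonitrile to the SMD (solvation model based on density) continuum model of acetonitrile this step's barrier goes from 17.0 kcal/mol to 15.9 kcal/mol; the shift with the change of model is -1.1 kcal/mol.

With 465 steps of this class counted, the shifts centre on a median of -1.1 kcal/mol, with eight of ten inside -1.3 kcal/mol to -0.8 kcal/mol; this step belongs to those counted and lies within that span.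

When a further step of the class is taken up, to get the barrier in the SMD model of acetonitrile, take 1.1 kcal/mol off the one in the conductor-like model of acetonitrile; the margin that goes with the estimate is 0.3 kcal/mol, the span's greatest distance from the median; the margin is as wide as the shift scatters in the class and says nothing of a model's accuracy.

Put to this step, the rule gives 17.0 kcal/mol less 1.1 kcal/mol, or 15.9 kcal/mol: to the tenth the barrier computed in the SMD model of acetonitrile; with nothing taken off the gap would be 1.1 kcal/mol.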